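What could the forecaster see? The structures, the bonds that change, the level and the medium. What it could not see: any number of the calculation.

What is on the page? Drawn out, the reaction is `C[N-:6][N+:3]#[C:1]C(F)(F)F.CC(C)(C)[CH:2]=[CH2:5]>>CC(C)(C)[C@@H:2]1[N:6](C)[N:3]=[C:1](C(F)(F)F)[CH2:5]1`. As drawn, from left to right, this step is a 1,3-dipolar cycloaddition of a nitrile imine to an alkene. Partner A is `C[N-:6][N+:3]#[C:1]C(F)(F)F`, which bears C1, N3 and N6, and partner B is `[CH2:5]=[CH:2]C(C)(C)C`, which bears C2 and C5. C1 carries the trifluoromethyl group and N6 carries a methyl group. C2 carries the tert-butyl group, and C5 is the methylene end of the alkene. Two bonds form, C1-C5 and N6-C2, and the product holds a five-membered ring of C1, N3, N6, C2 and C5.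

How long should the two new bonds be at the transition state? The forecaster reasoned that the open end C5 should pair with C1. It expected C1 to carry the larger orbital coefficient of partner A. It expected N6 to stand further from C2, since the tert-butyl group would hold the nitrogen end back. The forecaster pictured C1-C5 as the shorter contact, with N6-C2 still long.

Where on the path should the transition state lie? The forecaster reasoned that two new sigma bonds and an intact ring should make the step strongly exothermic. It concluded that the transition state should be early, with long forming bonds.

How high should the barrier be? The forecaster thought the trifluoromethyl group should make partner A a better electrophile toward partner B. It expected the tert-butyl group at C2 to work against that gain.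

Now to the optimised transition state, and to the carbon-carbon contact. The computed structure has C1-C5 measuring 2.28 Å at the transition state. The forecast of 2.20 Å for C1-C5 was 0.08 Å too short, which counts as a hit.

What of the nitrogen end? Across that gap the same structure shows N6-C2 measuring 2.65 Å. The forecast of 2.50 Å for N6-C2 was 0.15 Å too short, which counts as a hit. For scale, the ring at the other end of the path has C1-C5 measuring 1.50 Å at the product end of the path and N6-C2 measuring 1.49 Å.

Is there a stop on the way to the ring? The path runs in two stages through a single transition state, with no minimum between them.

How far have the new bonds come? Bond orders are Wiberg bond orders in the IAO basis and charges are IAO charges, at B3LYP-D3(BJ)/def2-SVP. C1-C5 has made 24% of its change in bond order at the transition state, and N6-C2 has made 15% of its change in bond order. The two forming bonds have made 20% of their change in bond order on average, and the calculation adds a synchronicity of 0.78 at the transition state. As for the position of this saddle point along the path, the blind forecast that the transition state would be early holds: the transition state is early.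

What of the bonds the partners bring with them? C5-C2 drops to a single bond and C1-N3 drops from a triple to a double bond as the ring closes. The computed saddle point keeps C1-N3 with a bond order of 1.97 at the transition state, C5-C2 with a bond order of 1.72 and N6-N3 with a bond order of 1.55.

Which frontier pair of the two partners stands closest? The gap from the HOMO of partner B to the LUMO of partner A at B3LYP-D3(BJ)/def2-SVP, 5.6 eV, is smaller than the gap from the HOMO of partner A to the LUMO of partner B at B3LYP-D3(BJ)/def2-SVP, 7.5 eV.

How much energy is at stake in the whole step? What follows is electronic energy at B3LYP-D3(BJ)/def2-TZVP on geometries from B3LYP-D3(BJ)/def2-SVP in the gas phase, with each barrier counted from the complex of the two partners, wherever nothing else is named. The ring closure comes with a reaction energy that comes to -59.5 kcal/mol between the minima at the two ends of the path, in electronic energy at B3LYP-D3(BJ)/def2-TZVP//B3LYP-D3(BJ)/def2-SVP in the gas phase.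

And how high is the climb to the saddle point? The calculation arrives at a barrier that comes to 7.5 kcal/mol above the complex of the two partners, in electronic energy at B3LYP-D3(BJ)/def2-TZVP//B3LYP-D3(BJ)/def2-SVP in the gas phase. The blind forecast of 12.0 kcal/mol for the barrier in electronic energy above the complex of the two partners at B3LYP-D3(BJ)/def2-TZVP//B3LYP-D3(BJ)/def2-SVP in the gas phase was 4.5 kcal/mol too high. With the geometries unchanged, a better level, ωB97M-V/def2-TZVP, gives this step a reaction energy of -71.5 kcal/mol.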